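`COC[C@@H:4]1[CH:7]=[CH:5][CH2:8][O:6][S@:2]1=O>>COC/[CH:4]=[CH:7]/[CH:5]=[CH2:8].O=[S:2]=[O:6]`

`O=[S@:2]1[O:6][CH2:8][CH:5]=[CH:7][C@@H:4]1c1ccco1>>O=[S:2]=[O:6].c1coc(/[CH:4]=[CH:7]/[CH:5]=[CH2:8])c1`

Taken from left to right as drawn, the one reaction is a retro-hetero-Diels-Alder loss of sulfur dioxide from a sultine to a diene and so is the other.

The methoxymethyl member and the 2-furyl member have the same six-membered ring on the left-hand side: C4 is bonded to S2, S2 to O6, O6 to C8, C8 to C5, C5 to C7 and C7 back to C4. S2 also carries an oxygen atom outside the ring by a double bond, and C7 and C5 are joined by a double bond. On the right-hand side of each reaction stand two separate molecules: an open-chain diene running C4, C7, C5, C8, and sulfur dioxide, which holds S2 and O6. Two bonds break in both reactions, C4-S2 and C8-O6. C4-C7 rises to a double bond, C5-C8 rises to a double bond, and O6-S2 rises to a double bond; C7-C5 drops to a single bond. The one changed group stands directly on C4, an atom whose bonds change: in the methoxymethyl member it is a methoxymethyl group, joined through its methylene carbon, and in the 2-furyl member a 2-furyl group, joined through a ring carbon. On the left-hand side this group shares C4 with S2; on the right-hand side C4 is an end carbon of the diene, with C8 at the other end.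

For both members the reaction energy is taken between the separate, relaxed molecules of the two sides, right-hand side less left-hand side; in the solvent model no structure is relaxed again: reactants and products stand as optimised in the gas phase; only the medium changes; the reaction energies stay electronic and at B3LYP-D3(BJ)/def2-SVP; which member has the lower, that is the more negative, reaction energy is said only for differences above 1.0 kcal/mol.

In the gas phase the reaction energy of the methoxymethyl member is 15.2 kcal/mol and that of the 2-furyl member 8.5 kcal/mol, so that the 2-furyl member lies 6.7 kcal/mol lower.

In a conductor-like polarizable continuum model of toluene the methoxymethyl member shows a reaction energy of 15.3 kcal/mol, the 2-furyl member one of 8.6 kcal/mol, so that the 2-furyl member lies 6.7 kcal/mol lower.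

Run the 2-furyl member's reaction forwards and the methoxymethyl member's backwards, on paper: the energy of that exchange is the 2-furyl member's reaction energy less the methoxymethyl member's.

From the gas phase to the conductor-like model of toluene, +0.1 kcal/mol is the shift of the methoxymethyl member's reaction energy and +0.1 kcal/mol that of the 2-furyl member's; the difference is -6.7 kcal/mol both times: unchanged to the tenth.

For 240 pairs from 221 reactions of the class, by size, reaction energies shift by 0.3 kcal/mol in the median and differences change by 0.2 kcal/mol; eight in ten differences change by no more than 0.4 kcal/mol; of 132 pairs with a lower member in the gas phase, that member is still the lower in the conductor-like model of toluene in 125, the other one in none, and the call is too close in 7; that count includes this pair.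

Given a further pair from this class, the difference in the gas phase serves as the estimate in the conductor-like model of toluene, to within 0.4 kcal/mol eight times out of ten; the ranking is kept in 125 of 132 ranked pairs; for a single reaction energy the median shift is 0.3 kcal/mol, above the difference's 0.2 kcal/mol yet under two times that; the counts compare one setting with the other and give no verdict on the continuum model.

The rule holds exactly here: the difference is the same to the tenth at both settings; in the gas phase as in the conductor-like model of toluene, the lower reaction energy belongs to the 2-furyl member.

How often such an estimate holds was counted on some computed cases of the class; for further cases it may hold less often.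

Oxidised sulfur needs a larger basis than def2-SVP. The gas-phase reaction energies are better taken from ωB97M-V/def2-TZVP, which on the same geometries gives +8.7 kcal/mol for the methoxymethyl member and +4.2 kcal/mol for the 2-furyl member.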